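Which bonds have to be made and broken in `C1C[C:1](=[O+:3][O-:7])C1.CC(C)[OH:5]>>CC(C)[O:5][C:1]1([O:3][OH:7])CCC1`? As drawn, from left to right, this step is an addition of the O-H bond of a single water or alcohol molecule across a carbonyl oxide, computed in the gas phase. C1-O5 and O7-H5 are new on the product side, and O5-H5 is gone.

What are the two molecules on the left? The carbonyl oxide is built on a ring of four carbon atoms. Its C1 is a ring member, joined to two ring neighbours and doubly bonded to O3. O3 bears the formal positive charge and is joined to O7, which bears the formal negative charge. The partner is isopropyl alcohol, in which O5 links an isopropyl group to H5.

What becomes of these atoms on the right? H5 passes from O5 to O7. C1-O3 drops to a single bond, and the formal charges on O3 and O7 are gone.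

What stands on the product side? It is one neutral molecule, with the ring intact. C1 carries four single bonds: two to its ring neighbours, one to O5 of the isopropoxy group and one to O3 of the hydroperoxy group, whose chain ends in O7 and H5.

One set of geometries, optimised at B3LYP-D3(BJ)/def2-SVP, serves both levels; the energies are electronic, in the gas phase; reaction energies are differences between the separate, relaxed molecules of the two sides. For this step the calculation gives a reaction energy of -45.1 kcal/mol at B3LYP/def2-SVP and of -51.0 kcal/mol at B3LYP-D3(BJ)/def2-SVP: the reaction energy shifts by -5.9 kcal/mol. Among the 124 steps counted for this class, the same change of level shifts the reaction energy by -4.9 kcal/mol in the median, by -6.9 kcal/mol to -2.9 kcal/mol in eight of ten; among those counted, this step lies inside that span. For a further step in this class, the estimate of the reaction energy at B3LYP-D3(BJ)/def2-SVP is the value at B3LYP/def2-SVP less 4.9 kcal/mol, usually to within 2.0 kcal/mol, as far as that span reaches from the median; the margin tells how well the one level can stand in for the other in this class, not how accurate either is. On this step: -45.1 kcal/mol less 4.9 kcal/mol gives -50.0 kcal/mol, against -51.0 kcal/mol at B3LYP-D3(BJ)/def2-SVP, 1.0 kcal/mol away, inside the margin; the rule aside, 5.9 kcal/mol separates the value at B3LYP/def2-SVP from the value at B3LYP-D3(BJ)/def2-SVP.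

How often such an estimate holds was counted on some computed cases of the class; for further cases it may hold less often.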